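A carbonyl carbon and an amide nitrogen stand at the centre of our whiteboard, and we start with what hangs on them. In case A, `CC(C)(C)c1cc[c:3]([C:5](=[O:1])[NH:6][c:4]2cc(Cl)cnc2-c2nnn[nH]2)cc1`, C5 carries O1 and a benzene ring through C3, with a tert-butyl group at the far end of that ring, while N6 carries H6 and a pyridine ring through C4, and the ring atom beside C4 bears a tetrazole. In case B, `Cc1c(C(=O)NCCC2CCN(C3CCN(C)CC3)CC2)n[nH:9][c:8]1[NH:12][C:13](=[O:10])[c:14]1c(Cl)ccc[cH:7]1`, C13 carries O10 and a benzene ring through C14, with a chlorine on the ring atom beside C14, while N12 carries H12 and a pyrazole ring through C8. The step, each time, is a turn about the carbon-nitrogen bond in an N-aryl amide. At the axis itself the drawings read alike: a carbonyl, a nitrogen with its hydrogen, and an aromatic ring at each end. They part at the neighbours. H9 sits on the ring nitrogen beside C8 in case B, whereas the hydrogen-bearing nitrogen of the tetrazole in case A lies a ring further out. The benzene ring of case A bears only hydrogens beside C3, where case B has its chlorine beside C14. The neural network potential OrbMol v2 supplied both energies and geometries. We walk through case A first. In the form it leaves C4 of case A stands on the side of O1, and in the form it reaches H6 does. In the form it leaves C5-N6 of case A is 1.38 Å, at the saddle point 1.44 Å, in the form it reaches 1.39 Å. C3-C5 of case A turns as well on the way. We turn to case B. The side of O10 of case B is held by C8 in the form it leaves and by H12 in the form it reaches. C13-N12 of case B moves from 1.36 Å through 1.47 Å at the saddle to 1.38 Å. At the saddle point both groups on N12 of case B lean toward O10, one on each face of the carbonyl plane. The total of the bond angles around N12 of case B reads about 330° in the transition structure, against 360° in the form it leaves and 360° in the form it reaches. Now we follow the hydrogen on the pyrazole. The contact H9···O10 of case B moves from 2.1 Å through 4.1 Å at the saddle to 4.2 Å. The group joined through C8-N12 of case B turns as well, and the group joined through C13-C14 of case B turns as well. The departure from flat about C13-C14 of case B moves from about 35° through about 10° in the transition structure to about 75°. Next we fill in the energy column. Gas-phase electronic energy is meant, measured from the starting minimum. We write down a climb of 14.4 kcal/mol to the saddle point for case A and a saddle point 21.4 kcal/mol above the start for case B. A single starting conformer stands behind each barrier. The step of case A ends 7.4 kcal/mol above its start. The second minimum of case B sits 2.1 kcal/mol above the first. Now we set the cases side by side. The barrier of case B is 7.0 kcal/mol higher than that of case A. We keep the whole drawings in view: the pyrazole of case B carries an amide chain that ends in linked piperidine rings, and case A carries its tert-butyl group. These molecules differ in more than the groups beside the axis. We mark the reach of our search on the board. Each molecule has a single located saddle point here, and others may exist. At the foot of the board we note where the energies come from. OrbMol v2 aims to copy ωB97M-V in def2-TZVPD.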